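`CO[C@@H:6]1[C:2](=O)[CH:9]=[C:1]1O[Si](C)(C)C`

What does swapping the group on C1 do to the ring opening of these two molecules?

Start with the drawings. Each reactant holds a four-membered ring: C2 carries the carbonyl oxygen, C6 carries a methoxy group and a hydrogen, C9 carries a hydrogen, and C1 is joined to C9 by a double bond and to C6 by a single bond. One member is `CO[C@@H:6]1[C:2](=O)[CH:9]=[C:1]1O[Si](C)(C)C`, with a trimethylsiloxy group on C1. The other is `CO[C@H:6]1[C:2](=O)[CH:9]=[C:1]1c1cccc(F)c1`, with a 3-fluorophenyl group on C1.

In each, C2-C6 breaks and the ring opens. C2-C9 rises to a double bond, C1-C6 rises to a double bond, and C9-C1 drops to a single bond, leaving a ketene at C2. The varied group therefore stands on no bond that breaks. Its carbon, C1, is bonded to C6, one end of the breaking bond, and both of its ring bonds change.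

The forecaster reasoned that the siloxy oxygen on C1 would pass electron density through C9 toward the developing ketene carbonyl. It reasoned that an aryl ring would be a weaker donor, and it judged that the meta fluorine would work against donation. The forecaster expected the trimethylsiloxy member to have the lower barrier, and it guessed a definite size for the gap.

Unless something else is named, an energy here is an electronic energy at ωB97M-V/def2-TZVP on geometries from B3LYP-D3(BJ)/def2-SVP in the gas phase, and a barrier is counted from the reactant at its lowest located minimum. The blind forecast that the trimethylsiloxy member would have the lower barrier does not hold: the barrier in electronic energy above the reactant at its lowest located minimum at ωB97M-V/def2-TZVP//B3LYP-D3(BJ)/def2-SVP in the gas phase for the 3-fluorophenyl member, 37.2 kcal/mol, is lower than that for the trimethylsiloxy member, 38.7 kcal/mol. As for the margin, the blind forecast of 2.0 kcal/mol for the gap by which the trimethylsiloxy member would lie below the other, both barriers taken in electronic energy above the reactant at its lowest located minimum at ωB97M-V/def2-TZVP//B3LYP-D3(BJ)/def2-SVP in the gas phase, came out 3.5 kcal/mol too large. From one member to the other, the barrier in electronic energy above the reactant at its lowest located minimum at ωB97M-V/def2-TZVP//B3LYP-D3(BJ)/def2-SVP in the gas phase of the 3-fluorophenyl member lies 1.5 kcal/mol below that of the trimethylsiloxy member.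

Now look inside each transition state, beginning with C2-C6, the bond that breaks. By bond order is meant the Wiberg bond order in the IAO basis, by charge the IAO charge, at B3LYP-D3(BJ)/def2-SVP. The transition state is central in both members. The two members are about the same in the share of its change in bond order that C2-C6 has made and the charge on C2, all at the transition state.

The next atom to ask about is the other end of that bond. On C6, the atom bonded to C1, the charge on C6 at the transition state of the trimethylsiloxy member, -0.04 e, is more negative than that at the transition state of the 3-fluorophenyl member, -0.01 e.

Then comes the end of the step, with the ketene formed and the ring gone: the reaction energy in electronic energy between the separate, relaxed molecules of the two sides at ωB97M-V/def2-TZVP//B3LYP-D3(BJ)/def2-SVP in the gas phase for the 3-fluorophenyl member, -1.7 kcal/mol, is lower than that for the trimethylsiloxy member, 5.5 kcal/mol.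

Beside all this stands a second pair of barriers, taken at the level of the geometries: the barrier in electronic energy above the reactant at its lowest located minimum at B3LYP-D3(BJ)/def2-SVP in the gas phase for the trimethylsiloxy member, 35.2 kcal/mol, is higher than that for the 3-fluorophenyl member, 33.1 kcal/mol.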